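Which bonds have to be made and broken in `C/[N:5]=[N+:4](\C)[N-:2]C(=O)C(F)(F)F.C1[CH:3]=[CH:8]1>>C[N:5]1[N:4](C)[N:2](C(=O)C(F)(F)F)[C@H:8]2C[C@@H:3]12`?

Two bonds have to be made, N5-C3 and N2-C8, and none is cut outright: N5-N4 drops to a single bond, and C3-C8 drops to a single bond.

The step drawn here, read from left to right, is a 1,3-dipolar cycloaddition of an azimine to an alkene.

Let us go through the two molecules slowly. The azimine is an open chain of three nitrogens, N5, N4 and N2. N5 carries a methyl group and is joined to N4 by a double bond. N4, the middle atom, carries a second methyl group and the formal positive charge. N2, at the other end of the chain, carries the formal negative charge and a trifluoroacetyl group, which is a carbonyl carbon bearing a trifluoromethyl group.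

The other molecule is cyclopropene, a three-membered ring made of C3, C8 and one methylene carbon. C3 and C8 share the double bond and each bears one hydrogen. The methylene carbon is joined to both of them.

Now pair the atoms up. The two ends of the nitrogen chain, N5 and N2, are the atoms that take on the alkene carbons: N5 bonds to C3, and N2 bonds to C8.

What is new in the product is a five-membered ring of N5, N4, N2, C8 and C3, fused to the three-membered ring along C3-C8. C3 and C8 are now stereocentres, each bearing a nitrogen and one hydrogen, and the drawn product carries no formal charges.

Electronic energies in the gas phase, barriers from the complex of the two partners; both levels on geometries from B3LYP-D3(BJ)/def2-SVP. The two molecules first bind to a complex that lies 7.0 kcal/mol below them at B3LYP-D3(BJ)/def2-SVP; the saddle point lies above that complex and 1.9 kcal/mol below the separated molecules: hence the barriers here count from the complex. One caution: in a basis of this size each partner borrows the other's basis functions once the two are close, which lowers the complex and the transition state by a few kcal/mol against the separated molecules (basis-set superposition). From B3LYP-D3(BJ)/def2-SVP to ωB97M-V/def2-TZVP this step's barrier goes from 5.1 kcal/mol to 8.7 kcal/mol: by +3.6 kcal/mol. Eight of ten of the 186 steps of its class computed alike show a move between +2.8 kcal/mol and +6.3 kcal/mol, with a median of +4.7 kcal/mol: this step lies inside that span. The barrier at B3LYP-D3(BJ)/def2-SVP with the class's median added came within 1.9 kcal/mol of the barrier at ωB97M-V/def2-TZVP in eight of ten or more of these steps: allow for as much on a next step of the class. For this step the sum is 9.8 kcal/mol and the barrier at ωB97M-V/def2-TZVP 8.7 kcal/mol: 1.1 kcal/mol apart, within the allowance; with nothing added the two barriers lie 3.6 kcal/mol apart; this step is one of the 186 steps counted.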